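`C[C:4](C)=[S+:1][O-:5].C[C:8]#[C:3]C(F)(F)F`

Bonds C4-C8 and O5-C3 have to be made, in the reaction as drawn: `C[C:4](C)=[S+:1][O-:5].C[C:8]#[C:3]C(F)(F)F>>C[C:4]1(C)[S:1][O:5][C:3](C(F)(F)F)=[C:8]1C`. The step drawn here, read from left to right, is a 1,3-dipolar cycloaddition of a sulfine (a thiocarbonyl oxide) to an alkyne.

What does each molecule bring to those bonds? `C[C:4](C)=[S+:1][O-:5]` is the sulfine: C4 carries two methyl groups and is double-bonded to S1, and S1, with a formal positive charge, holds O5, with a formal negative charge. `C[C:8]#[C:3]C(F)(F)F` is the alkyne, with a methyl group on C8 and a trifluoromethyl group on C3.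

What gives way for the new bonds? No bond breaks outright. C4-S1 drops to a single bond, and the triple bond C8-C3 becomes a double bond.

What is new in `C[C:8]1=[C:3](C(F)(F)F)[O:5][S:1][C:4]1(C)C`? A five-membered ring closes through C4, S1, O5, C3 and C8, and the formal charges are gone. C4 now bears two methyl groups, S1 and C8, while C3 bears O5 and the trifluoromethyl group.

Both barriers are electronic energies in the gas phase, counted from the complex of the two partners, on geometries from B3LYP-D3(BJ)/def2-SVP. This step's barrier reads 20.7 kcal/mol at B3LYP-D3(BJ)/def2-SVP and 26.3 kcal/mol at B3LYP-D3(BJ)/def2-TZVP, a move by +5.6 kcal/mol. The class's own record, 50 steps computed alike: a median move of +4.8 kcal/mol, eight of ten from +3.8 kcal/mol to +5.7 kcal/mol: this step lies inside that span. Take the barrier at B3LYP-D3(BJ)/def2-SVP of a next step computed alike and add the median of its class; the barrier at B3LYP-D3(BJ)/def2-TZVP should lie within 1.0 kcal/mol of that: eight of ten or more of the counted steps lay inside. 5.6 kcal/mol is this step's miss with nothing added, 0.8 kcal/mol its miss with the median added (20.7 kcal/mol gives 25.5 kcal/mol, against 26.3 kcal/mol at B3LYP-D3(BJ)/def2-TZVP); the second is within the allowance. This step is itself among the 50 steps counted.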